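I start from the drawing: `C[C:8](=O)[C@@:9]1(C)[CH:1]=[CH:6][CH:3]=[CH:7]1>>C[C:8](=O)[C@@H:1]1[C:9](C)=[CH:7][CH:3]=[CH:6]1`. C9 carries a methyl group and the acetyl group, whose carbonyl carbon is C8. Next to C9 stand C1 and C7, and each of them is a ring carbon with one hydrogen. C1 is double-bonded to C6, and C7 is double-bonded to C3. The ring has five carbons. On the right, the acetyl group sits on C1, which keeps its hydrogen, and C9 keeps its methyl group.

Now I write down the bonds. C8-C1 forms. C8-C9 breaks. C9-C7 rises to a double bond. C6-C3 rises to a double bond. C1-C6 drops to a single bond. C3-C7 drops to a single bond.

The step drawn here, read from left to right, is a [1,5]-sigmatropic shift of an acyl group around a cyclopentadiene ring.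

How high is this step? Which energy do I quote for it? How far does that number move with the kind of energy, and how far with the level?

I fix the convention now: unless something else is named, an energy here is an electronic energy at ωB97M-V/def2-TZVP on geometries from B3LYP-D3(BJ)/def2-SVP in the gas phase, and a barrier is counted from the reactant at its lowest located minimum. The calculation finds a barrier in electronic energy above the reactant at its lowest located minimum at ωB97M-V/def2-TZVP//B3LYP-D3(BJ)/def2-SVP in the gas phase that comes to 21.9 kcal/mol. That is my starting number.

I add zero-point energy and get a barrier in electronic energy with zero-point energy above the reactant at its lowest located minimum at ωB97M-V/def2-TZVP//B3LYP-D3(BJ)/def2-SVP in the gas phase that comes to 21.1 kcal/mol. Going from electronic energy to electronic energy with zero-point energy at B3LYP-D3(BJ)/def2-SVP in the gas phase moves the barrier, counted from the reactant at its lowest located minimum, by 0.7 kcal/mol, which counts as about the same.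

The enthalpy of activation is the heat content of the saddle point minus that of the reactant, with zero-point and thermal energy included. In enthalpy I get a barrier in enthalpy above the reactant at its lowest located minimum at ωB97M-V/def2-TZVP//B3LYP-D3(BJ)/def2-SVP in the gas phase that comes to 20.8 kcal/mol. Going from electronic energy to enthalpy at B3LYP-D3(BJ)/def2-SVP in the gas phase lowers the barrier, counted from the reactant at its lowest located minimum, by 1.1 kcal/mol.

Then I note a barrier in free energy (harmonic, 1 atm) above the reactant at its lowest located minimum at ωB97M-V/def2-TZVP//B3LYP-D3(BJ)/def2-SVP in the gas phase that comes to 22.0 kcal/mol. Going from electronic energy to free energy (harmonic, 1 atm) at B3LYP-D3(BJ)/def2-SVP in the gas phase moves the barrier, counted from the reactant at its lowest located minimum, by 0.1 kcal/mol, which counts as about the same.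

I turn to the low modes and note a barrier in free energy (low modes after Grimme, 1 atm) above the reactant at its lowest located minimum at ωB97M-V/def2-TZVP//B3LYP-D3(BJ)/def2-SVP in the gas phase that comes to 21.6 kcal/mol. The standard state comes next, with a barrier in free energy (harmonic, 1 M) above the reactant at its lowest located minimum at ωB97M-V/def2-TZVP//B3LYP-D3(BJ)/def2-SVP in the gas phase that comes to 22.0 kcal/mol and a barrier in free energy (low modes after Grimme, 1 M) above the reactant at its lowest located minimum at ωB97M-V/def2-TZVP//B3LYP-D3(BJ)/def2-SVP in the gas phase that comes to 21.6 kcal/mol.

Now I hold the structures still and change the level. Keeping the structures of the saddle point and of the minima on both sides as B3LYP-D3(BJ)/def2-SVP gave them, the barrier in electronic energy above the reactant at its lowest located minimum in the gas phase is 19.1 kcal/mol at B3LYP-D3(BJ)/def2-SVP, 17.5 kcal/mol at PBE0-D3(BJ)/def2-SVP, 17.6 kcal/mol at PBE0-D3(BJ)/def2-TZVP, 21.4 kcal/mol at ωB97X-D/def2-TZVP and 21.9 kcal/mol at ωB97M-V/def2-TZVP.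

I take each shift in turn against the level of the geometry. Set against B3LYP-D3(BJ)/def2-SVP, PBE0-D3(BJ)/def2-SVP//B3LYP-D3(BJ)/def2-SVP lowers the barrier, counted from the reactant at its lowest located minimum, by 1.5 kcal/mol, both in electronic energy in the gas phase. Set against B3LYP-D3(BJ)/def2-SVP, PBE0-D3(BJ)/def2-TZVP//B3LYP-D3(BJ)/def2-SVP lowers the barrier, counted from the reactant at its lowest located minimum, by 1.4 kcal/mol, both in electronic energy in the gas phase. Set against B3LYP-D3(BJ)/def2-SVP, ωB97X-D/def2-TZVP//B3LYP-D3(BJ)/def2-SVP raises the barrier, counted from the reactant at its lowest located minimum, by 2.4 kcal/mol, both in electronic energy in the gas phase.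

Where does the step lead? The step has a reaction energy of -2.8 kcal/mol in electronic energy between the minima at the two ends of the path at B3LYP-D3(BJ)/def2-SVP in the gas phase. It has a reaction energy of -2.3 kcal/mol in electronic energy between the minima at the two ends of the path at ωB97M-V/def2-TZVP//B3LYP-D3(BJ)/def2-SVP in the gas phase.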